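Here is `Cc1nc2ccccc2c(-c2ccccc2)[c:1]1[C:2]([NH:5][c:3]1ccccc1Cl)=[O:6]`, compound P, and your question about what it takes to turn its amide begins at the far end of this drawing. Start at the methyl group on the quinoline. The carbon holding that methyl is bonded to the ring nitrogen on one side and to C1 on the other, and the next ring carbon past C1 holds a phenyl group. C1 carries the carbonyl carbon C2, which holds O6, and the moving bond C2-N5 leads from there to the amide nitrogen. N5 carries H5 and also C3, a carbon of a benzene ring with a chlorine on the ring carbon beside C3.

Now take `CC(C)c1c[c:9]([C:8]([N:7]([c:11]2cc(Cl)c(F)c[cH:10]2)[CH3:13])=[O:12])no1`, compound Q. Start at the isopropyl group on the isoxazole ring. Go round past a ring carbon with its hydrogen to C9, whose other neighbour in the ring is the ring nitrogen. C9 carries the carbonyl carbon C8, which holds O12, and C8-N7 is the moving bond. N7 carries the methyl carbon C13 and also C11 of a benzene ring. That ring has C10 with its hydrogen beside C11, and it holds chlorine and fluorine on neighbouring carbons, the fluorine straight across from C11.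

Both drawings share a core: an aromatic ring carbon, a carbonyl, an amide nitrogen and a benzene ring on that nitrogen.

In each the step is a turn about the bond from carbon to nitrogen of an N-aryl amide.

The nitrogens differ, for N5 holds a hydrogen and N7 holds a methyl group.

The source of the coordinates and energies is the neural network potential OrbMol v2.

Follow compound P first. The side of O6 of compound P is held by C3 in the first minimum and by H5 in the second minimum. C2-N5 of compound P is 1.37 Å in the first minimum, 1.44 Å at the transition state and 1.37 Å in the second minimum. The group joined through C1-C2 of compound P turns as well, and a turn about N5-C3 of compound P comes with the motion.

The potential imitates ωB97M-V in def2-TZVPD.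

Turn to the second drawing. C13 and C11 of compound Q trade places: C13 is on the side of O12 in the first minimum, C11 in the second minimum. At the saddle point both groups on N7 of compound Q lean away from O12, one on each face of the carbonyl plane. The torsion angle O12-C8-N7-C13 of compound Q goes from about 0° in the first minimum to 110° at the saddle and to about 175° in the second minimum. The dihedral angle O12-C8-N7-C11 of compound Q is about -160° in the first minimum, -104° at the saddle and about -10° in the second minimum. C8-N7 of compound Q goes from 1.36 Å in the first minimum to 1.43 Å in the transition structure and to 1.37 Å in the second minimum. The sum of the three bond angles at N7 of compound Q moves from 358° through about 350° at the transition state to 360°. C8-O12 of compound Q moves from 1.22 Å through 1.20 Å at the transition state to 1.22 Å, and C8-C9 of compound Q moves from 1.50 Å through 1.49 Å at the transition state to 1.50 Å. The departure from flat about N7-C11 of compound Q moves from about 60° through about 35° in the transition structure to about 45°. C9-C8 of compound Q turns as well on the way.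

Gas-phase electronic energy is meant, measured from the starting form.

The calculation gives a 19.2 kcal/mol barrier for compound P and a barrier of 13.2 kcal/mol for compound Q.

A single starting conformer stands behind each barrier.

The end of compound P lies 3.6 kcal/mol above the start, and the step of compound Q ends 1.9 kcal/mol above its start.

Each molecule has one located saddle point here, and more may exist.

The saddle point of the second drawing also gives a barrier of 11.3 kcal/mol for the way back of compound Q.

Compound P has the higher barrier, 6.0 kcal/mol above that of compound Q.

Look back at the drawings: C1 stands between the methyl-bearing and phenyl-bearing ring carbons, while C9 stands between a ring nitrogen and a ring carbon with its hydrogen.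

These are different molecules, so a gap in barrier need not come from the axis alone.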